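The path starts at its reactant end, before any bond has started to change, with the left side of `N#Cc1cccc(/[CH:7]=[CH:2]/[CH2:1][B:3]2OCCO2)c1>>N#Cc1cccc([C@@H:7]([CH:2]=[CH2:1])[B:3]2OCCO2)c1`. The step drawn here, read from left to right, is a 1,3-borotropic shift of an allylboron compound.

The reactant is a single molecule, and the product is an isomer of it. In the reactant, C1 is a methylene carbon with two hydrogens, bonded to the boron atom B3 and to C2. C2 carries one hydrogen and is joined to C7 by the carbon-carbon double bond, drawn trans. C7 also carries one hydrogen, and its remaining bond goes to an aromatic ring. That ring is a benzene ring with a cyano group meta to the position that holds C7. The boron atom has three neighbours in the reactant: C1 and two oxygen atoms. The ring on boron is five-membered, made up of boron, two oxygen atoms and two methylene carbons.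

The three carbons C1, C2 and C7 form the allyl unit, and the boron group passes from one end of this unit to the other. B3-C7 forms, and B3-C1 breaks. C1-C2 rises to a double bond, and C2-C7 drops to a single bond. In the product, C1 is a terminal methylene carbon and C2 still carries its one hydrogen, so these two carbons make up a vinyl group. C7 now bears four different groups: its hydrogen, the aromatic ring, the boron atom and the vinyl group. It is therefore a stereocentre, and the product is drawn with one defined configuration at it. The aromatic ring and the boron group, which stand on different ends of the allyl unit in the reactant, share C7 in the product. Every hydrogen stays on its carbon throughout the step. The two oxygen atoms stay on boron, and the cyano group stays on the aromatic ring on both sides of the arrow.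

Energies are electronic, at B3LYP-D3(BJ)/def2-SVP in the gas phase, counted from the minimum at the reactant end of the path; how far a bond has come means the share made of its change in Wiberg bond order between the path's two ends. 41.8 kcal/mol is the barrier, +5.7 kcal/mol the reaction energy. At the saddle point B3-C7 measures 1.84 Å (bond order 0.49) and B3-C1 measures 1.92 Å (bond order 0.43). 54%: so far, on the mean, the two forming and breaking bonds have come at the saddle point; over 52 steps of the class, computed alike, the median is 54%, and the middle eight tenths run from 51% to 58%: this step lies inside that span. These steps split at their median reaction energy, +5.4 kcal/mol: the less uphill half has its saddle points at a median of 53%, the other half at 54%: within a point of each other: in this class the two halves do not part; this step is of the more uphill half. Its class beside two others computed alike, in the order of their median reaction energies; each gives that median and the median of how far the bonds have come at the saddle points: 151 steps of the kind a 1,3-dipolar cycloaddition of a nitrile imine to an alkyne: -107.7 kcal/mol, 15%; 55 steps of the kind a 4 pi electrocyclic ring closure of a pentadienyl cation: -19.9 kcal/mol, 29%; this step's own class, 52 steps: +5.4 kcal/mol, 54%. A next step of this step's class has 4 points to allow for around the class's median: eight of ten or more of its steps keep within that.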